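Two bonds have to be made in `[CH:9]#[N+:6][S-:8].C/[N:5]=[CH:4]/CC(F)(F)F>>C[N:5]1[S:8][N:6]=[CH:9][C@H:4]1CC(F)(F)F`: C9-C4 and S8-N5. Nothing in the drawing breaks outright. C4-N5 drops to a single bond, and C9-N6, drawn triple on the left, is drawn double on the right. The left-hand molecule carries a formal positive charge on N6 and a formal negative charge on S8. In the right-hand molecule, N5 bears a methyl group and C4 bears a methylene carrying the trifluoromethyl group. The product is a five-membered ring of one sulfur, two nitrogens and two carbons.

The step drawn here, read from left to right, is a 1,3-dipolar cycloaddition of a nitrile sulfide to an imine. This way round is computed here as a rival to the other one; whether partners of these two kinds take it in an experiment is not said here.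

What has to be known now? How high is the saddle point between these two ends? And is that height a single number, or does it depend on the kind of energy quoted? A height means nothing until its terms are named, and a convention comes first: the level is ωB97M-V/def2-TZVP//B3LYP-D3(BJ)/def2-SVP in the gas phase and the energies are given in electronic energy, unless something else is named; a barrier is counted from the separated molecules.

On those terms the calculation finds a barrier in electronic energy above the separated molecules at ωB97M-V/def2-TZVP//B3LYP-D3(BJ)/def2-SVP in the gas phase that comes to 16.0 kcal/mol. What does the next kind of energy bring? Here the step has a barrier in electronic energy with zero-point energy above the separated molecules at ωB97M-V/def2-TZVP//B3LYP-D3(BJ)/def2-SVP in the gas phase that comes to 17.4 kcal/mol.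

What about enthalpy? Here the step shows a barrier in enthalpy above the separated molecules at ωB97M-V/def2-TZVP//B3LYP-D3(BJ)/def2-SVP in the gas phase that comes to 16.5 kcal/mol. Set against the bare electronic energy, going from electronic energy to enthalpy at B3LYP-D3(BJ)/def2-SVP in the gas phase moves the barrier, counted from the separated molecules, by 0.5 kcal/mol, which counts as about the same.

Enthalpy is still not the quantity a rate depends on. The free energy of activation is the difference in Gibbs free energy between the saddle point and the reactants in their standard state, at a stated temperature.

What does that quantity come to? In the harmonic treatment the calculation reports a barrier in free energy (harmonic, 1 atm) above the separated molecules at ωB97M-V/def2-TZVP//B3LYP-D3(BJ)/def2-SVP in the gas phase that comes to 28.5 kcal/mol. Going from electronic energy to free energy (harmonic, 1 atm) at B3LYP-D3(BJ)/def2-SVP in the gas phase raises the barrier, counted from the separated molecules, by 12.5 kcal/mol.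

How firmly does this figure rest on the handling of the low modes? Treated after Grimme, the same saddle point has a barrier in free energy (low modes after Grimme, 1 atm) above the separated molecules at ωB97M-V/def2-TZVP//B3LYP-D3(BJ)/def2-SVP in the gas phase that comes to 29.1 kcal/mol.

One question remains about the free energy: what does the choice of standard state do? In the harmonic treatment, the other standard state brings a barrier in free energy (harmonic, 1 M) above the separated molecules at ωB97M-V/def2-TZVP//B3LYP-D3(BJ)/def2-SVP in the gas phase that comes to 26.6 kcal/mol. With the low modes after Grimme, that standard state brings a barrier in free energy (low modes after Grimme, 1 M) above the separated molecules at ωB97M-V/def2-TZVP//B3LYP-D3(BJ)/def2-SVP in the gas phase that comes to 27.2 kcal/mol.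

Where does the step lead?

The step has a -33.9 kcal/mol reaction energy in electronic energy between the minima at the two ends of the path at ωB97M-V/def2-TZVP//B3LYP-D3(BJ)/def2-SVP in the gas phase.

The path shows a -24.3 kcal/mol reaction energy in electronic energy between the minima at the two ends of the path at B3LYP-D3(BJ)/def2-SVP in the gas phase.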